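A: The problem: `CC1[CH2:9][CH:7]=[CH:4][CH2:1]1>>CC1[CH:9]=[CH:7][CH:4]=[CH:1]1.[H][H]`. A methylcyclopentene gives up two hydrogen atoms as dihydrogen, and a methylcyclopentadiene is the other product. How high is the barrier, and what is the reaction energy?

Bond orders (Wiberg, IAO basis) and IAO charges are ours, at B3LYP-D3(BJ)/def2-SVP on the geometries of the data set of Grambow, Pattanaik and Green, as is any energy named at that level. The saddle point and the energies at B97-D3/def2-mSVP are that set's own: electronic energies in the gas phase, each side as the set optimised it, the molecules of a side together as one complex. The set checked that the motion of the imaginary mode fits the bonds that change, and it reports no path followed down from the saddle point.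

B: Which bonds change?

A: I read them off the drawn structures. C9 and C1 are the two ring carbons next to the double bond C7-C4, and each gives up one hydrogen. C9-H9 breaks, C1-H1 breaks, and H9-H1 forms. In the ring, C9-C7 rises to a double bond, C7-C4 drops to a single bond, and C4-C1 rises to a double bond.

B: The two hydrogens sit on carbons at opposite sides of the alkene. What does the saddle point look like?

A: The optimised structure has H9-H1 at 0.95 Å and C9-H9 at 1.57 Å and C1-H1 at 1.58 Å at the transition state.

B: Do the two hydrogens depart alike?

A: On that point, at the transition state, C1-H1 and C9-H9 are about equally far along. As for the carbon skeleton, the bond orders show C9-C7 with a bond order of 1.39 at the transition state, C7-C4 with a bond order of 1.50 and C4-C1 with a bond order of 1.39.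

B: How far have the forming and breaking bonds come overall?

A: In the calculation, on average the three forming and breaking bonds stand at 56% of their change in bond order, and the transition state is central.

B: Do the hydrogens carry charge there?

A: For H9 the calculation finds a charge of 0.12 e on H9 in the reactant and a charge of 0.01 e on H9 at the transition state. For H1 there is a charge of 0.12 e on H1 in the reactant and a charge of 0.01 e on H1 at the transition state.

B: Now the energies. How high is the climb?

A: The computed result is a barrier of 55.6 kcal/mol above the reactant.

B: And the balance between the two sides?

A: The step has a reaction energy of 28.4 kcal/mol.

B: And the way back, adding dihydrogen to the diene?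

A: For that direction there is a reverse barrier above the products' complex that comes to 27.3 kcal/mol.

The answer: a barrier of 55.6 kcal/mol above the reactant at B97-D3/def2-mSVP; a reaction energy of 28.4 kcal/mol at B97-D3/def2-mSVP.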